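`CC(C)(C)O[C@H:7]1[CH:9]=[CH:3][CH2:8]1>>CC(C)(C)O/[CH:7]=[CH:9]/[CH:3]=[CH2:8]`

`C[Si](C)(C)C[C@H:7]1[CH:9]=[CH:3][CH2:8]1>>C[Si](C)(C)C/[CH:7]=[CH:9]/[CH:3]=[CH2:8]`

The two reactions shown share their class: either one, taken from left to right as drawn, is an electrocyclic ring opening of a cyclobutene.

Both reactions share one core: the left-hand side is a four-membered carbon ring holding one double bond, and the right-hand side is an open chain of four carbons holding two double bonds. By the labels, the ring runs C7, C9, C3, C8 and back to C7, with the double bond at C9-C3. C7-C8 breaks, so C7 and C8 are the two ends of the chain. C7-C9 rises to a double bond, C3-C8 rises to a double bond, and C9-C3 drops to a single bond. The one group that changes is the substituent on C7: the tert-butoxy member carries a tert-butoxy group there, bound through its oxygen, and the (trimethylsilyl)methyl member carries a (trimethylsilyl)methyl group, bound through its methylene carbon. On each side of both reactions that group sits directly on C7, an atom whose bonds change: a ring carbon on the left-hand side, an end of the chain on the right-hand side.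

The level B3LYP-D3(BJ)/def2-SVP and the gas phase are common to the four reaction energies; the structures of reactants and products were optimised once, at B3LYP-D3(BJ)/def2-SVP, and their harmonic frequencies come from that level too; one definition serves both members: right-hand side less left-hand side, taken between the reactant and the product, each at its lowest located minimum; which member has the lower, that is the more negative, reaction energy is said only for differences above 1.0 kcal/mol; in the free energies the temperature is 298.15 K and each molecule is an ideal gas at 1 atm.

The tert-butoxy member has a reaction energy of -17.0 kcal/mol in electronic energy, the (trimethylsilyl)methyl member one of -15.6 kcal/mol: the tert-butoxy member is lower in reaction energy by 1.4 kcal/mol.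

Taken in free energy, the reaction energy is -19.1 kcal/mol in the tert-butoxy member's case and -17.5 kcal/mol in the (trimethylsilyl)methyl member's; the difference comes to 1.6 kcal/mol, and the lower value belongs to the tert-butoxy member.

The difference, the (trimethylsilyl)methyl member's reaction energy less the tert-butoxy member's, is itself a reaction energy: that of a formal exchange, the (trimethylsilyl)methyl member's reaction run forwards and the tert-butoxy member's run backwards.

On going from electronic energy to free energy the reaction energy of the tert-butoxy member shifts by -2.1 kcal/mol, the one of the (trimethylsilyl)methyl member by -1.9 kcal/mol; the difference between the two changes by 0.2 kcal/mol, from +1.4 kcal/mol to +1.6 kcal/mol.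

Within the class (177 counted pairs from 120 reactions), the median shift of a reaction energy is 1.2 kcal/mol in size, the median change of a difference 0.4 kcal/mol; eight in ten differences change by 0.7 kcal/mol or less; for the 114 pairs that can be ranked in electronic energy, the ranking in free energy is the same in 108, reversed in none and too close to call in 6; this pair was itself counted.

Looking ahead to the next pair of this class, take the difference as it stands in electronic energy and use that value in free energy: eight pairs out of ten stay within 0.7 kcal/mol; of the 114 ranked pairs the ranking survives in 108; for a single reaction energy the median shift is 1.2 kcal/mol, two times the difference's 0.4 kcal/mol or more; agreement between the two settings is counted; the accuracy of the harmonic treatment is a separate matter.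

For this pair the rule is off by 0.2 kcal/mol, a miss within the 0.7 kcal/mol that covers eight pairs in ten; the ranking is the same both times: the tert-butoxy member lies lower in electronic energy and in free energy.

How often such an estimate holds was counted on some computed cases of the class; for further cases it may hold less often.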